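Problem. Two molecules, `N=C(N)N` and `CC(C)=N`, combine in one step to a single product: `N=[C:3](N)[NH2:2].C[C:8](C)=[NH:9]>>[H]/N=[C:3](/N)[NH:9][C:8](C)(C)[NH2:2]`. How high is the barrier, and what position does the transition state take between the two sides? For the convention, energies are given in electronic energy at B3LYP-D3/TZVP in the gas phase, unless something else is named, and a barrier is counted from the separate reactants, each as the data set optimised it on its own. The energies are the RGD1 data set's own, at B3LYP-D3/TZVP; the set assigned the saddle point to this reaction with a trained classifier and reports no path followed from it at a DFT level; bond orders and charges are ours, at B3LYP-D3(BJ)/def2-SVP on the data set's geometries.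

Solution. Begin with the drawn structures. In the reactant `N=[C:3](N)[NH2:2]`, C3 carries three nitrogen atoms, one of them the amino nitrogen N2. In `C[C:8](C)=[NH:9]`, C8 carries two methyl groups and a double bond to N9. In the product `[H]/N=[C:3](/N)[NH:9][C:8](C)(C)[NH2:2]`, N2 sits on C8, and N9 sits between C8 and C3. So C8-N2 forms, N9-C3 forms and C3-N2 breaks. The double bond C8-N9 drops to a single bond. No hydrogen changes its partner. The four reacting atoms C3, N2, C8 and N9 form a ring of four atoms at the transition state.

What would one say about the height of the barrier from the structures alone? The forecaster reasoned that a ring of four atoms squeezes its angles and offers the nitrogen lone pairs a poor approach to the two carbons. It reasoned that C3 should give up part of its delocalisation when it turns partly tetrahedral. The forecaster thought that the two remaining nitrogen groups on C3 would steady positive character there, and that the methyl groups would do the same on C8. It expected these helps to be too weak to make the step easy. The forecaster assumed a reaction near thermoneutral, and it expected a central transition state on that ground.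

The calculation gives a barrier of 53.9 kcal/mol in electronic energy at B3LYP-D3/TZVP in the gas phase (above the separate reactants, each as the data set optimised it on its own). On the height, the blind forecast of 42.0 kcal/mol for the barrier in electronic energy at B3LYP-D3/TZVP in the gas phase (above the separate reactants, each as the data set optimised it on its own) came out 11.9 kcal/mol too low. For the balance of the two sides the calculation gives a reaction energy of -10.6 kcal/mol in electronic energy at B3LYP-D3/TZVP in the gas phase (between the molecules of the two sides, each as the data set optimised it on its own). For the back reaction it gives a 64.4 kcal/mol reverse barrier in electronic energy at B3LYP-D3/TZVP in the gas phase (above the product as the data set optimised it on its own).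

Next comes the geometry of the ring. The forecaster expected the breaking bond to be strongly stretched at the saddle point. It reasoned that the departing amino group should keep some contact with C3, and it expected the incoming nitrogen to stand further out than the departing one.

The calculation gives lengths of 1.65 Å for C8-N2 and 2.01 Å for N9-C3 and 1.58 Å for C3-N2 at the transition state. For the forming bond to C3, the forecast of 2.05 Å for N9-C3 came out 0.04 Å too long, which counts as a hit. For the breaking bond, the forecast of 1.95 Å for C3-N2 came out 0.37 Å too long.

How far has each bond come in bond order? Here by bond order is meant the Wiberg bond order in the IAO basis, by charge the IAO charge, at B3LYP-D3(BJ)/def2-SVP on the data set's geometries. The calculation gives a C8-N2 bond order of 0.72 at the transition state, an N9-C3 bond order of 0.37 and a C3-N2 bond order of 0.77. The former double bond shows a C8-N9 bond order of 1.16. In shares of the change, C8-N2 stands at 70% of its change in bond order, and C3-N2 stands at 32% of its change in bond order. For the bond of N9 to C3, N9-C3 stands at 32% of its change in bond order. On the pair of bonds at N2, at the transition state, C8-N2 is further along than C3-N2. Over the ring as a whole, the three forming and breaking bonds have made 45% of their change in bond order on average at the transition state, and the calculation gives a synchronicity of 0.72 at the transition state. The charges at the ring atoms are a charge of 0.27 e on C8 at the transition state and a charge of -0.66 e on N9, then a charge of 0.37 e on C3 and a charge of -0.32 e on N2. On the position of the saddle point, this is a central transition state.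

The answer: a barrier of 53.9 kcal/mol in electronic energy at B3LYP-D3/TZVP in the gas phase (above the separate reactants, each as the data set optimised it on its own); a central transition state.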